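The forecaster reasoned that the step would be a transfer of two hydrogen atoms across a ring of six reacting atoms. The structures show what has to happen. The reaction is `C[N:6]=[CH2:1].C=[CH:3][CH3:4]>>C[NH:6][CH3:1].C=[C:3]=[CH2:4]`, and partner A is `C=[CH:3][CH3:4]`, which bears C3, H3, C4 and H4, and partner B is `[CH2:1]=[N:6]C`, which bears C1 and N6. H3 sits on the vinylic carbon C3, and H4 sits on the methyl carbon C4. The C3-H3 bond breaks and the C1-H3 bond forms. The C4-H4 bond breaks and the N6-H4 bond forms. C4-C3 rises to a double bond, which leaves two cumulated double bonds in `C=C=C`, and C1-N6 drops to a single bond in `CNC`.

The forecaster argued that the cumulated diene on the product side should be a high-energy arrangement. It reasoned that the alkene and the imine on the reactant side should be comfortable by comparison. The step was therefore expected to be strongly uphill in electronic energy. From that the forecaster inferred that the transition state would be late, and that both hydrogens would already stand closer to their new partners than to their old ones.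

On the barrier, the forecaster judged that the neighbouring groups would help little. It thought that the methyl group on nitrogen might ease the acceptance of H4 slightly. It mistook the methyl carbon C4, which is allylic, for an unactivated one, and held that this carbon and the vinylic carbon would both be poor donors of hydrogen. The cyclic array was expected to receive no special stabilisation. A barrier typical of forced double hydrogen transfers was therefore expected.

On the geometry, the forecaster pictured the imine carbon as a reasonable acceptor of a hydride-like hydrogen. It expected the forming C1-H3 contact to be close to a bonded distance. It guessed that the C4-H4 bond would be only moderately stretched.

The geometry of the saddle point comes next. The calculation gives C1-H3 at 1.41 Å and N6-H4 at 1.17 Å and C3-H3 at 1.32 Å and C4-H4 at 1.54 Å at the transition state. These can be set against the ends of the path, where the calculation gives C3-H3 at 1.10 Å at the reactant end of the path and C4-H4 at 1.10 Å, and on the other side C1-H3 at 1.11 Å at the product end of the path and N6-H4 at 1.02 Å. For the two breaking bonds, C3-H3 at the transition state, 1.32 Å, is shorter than C4-H4, 1.54 Å. The guess that both hydrogens would already stand closer to their new partners does not hold for H3, which is still nearer to C3 than to C1.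

How far has each bond changed? Here by bond order is meant the Wiberg bond order in the IAO basis, by charge the IAO charge, at B3LYP-D3(BJ)/def2-SVP. For the hydrogen that goes to carbon, C3-H3 has made 47% of its change in bond order at the transition state, and C1-H3 has made 46% of its change in bond order. For the hydrogen that goes to nitrogen, C4-H4 has made 67% of its change in bond order, and N6-H4 has made 66% of its change in bond order. According to the calculation, on average the four forming and breaking bonds stand at 57% of their change in bond order, and along the path the bonds change in one stage. The skeleton bonds show a C4-C3 bond order of 1.37 at the transition state and a C1-N6 bond order of 1.34. As for the flow of charge between the molecules, partner A has given up 0.11 e of charge at the transition state.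

The energies remain. In what follows, barriers are counted from the complex of the two partners; unless something else is named they are given in electronic energy, in the gas phase, at M06-2X/def2-TZVP//B3LYP-D3(BJ)/def2-SVP. The calculation gives a reaction energy of 14.9 kcal/mol in electronic energy between the minima at the two ends of the path at M06-2X/def2-TZVP//B3LYP-D3(BJ)/def2-SVP in the gas phase. For the climb to the saddle point it gives a barrier of 59.3 kcal/mol in electronic energy above the complex of the two partners at M06-2X/def2-TZVP//B3LYP-D3(BJ)/def2-SVP in the gas phase.

The guesses can now be taken one by one. On the height: the blind forecast of 52.0 kcal/mol for the barrier in electronic energy above the complex of the two partners at M06-2X/def2-TZVP//B3LYP-D3(BJ)/def2-SVP in the gas phase came out 7.3 kcal/mol too low. On the place of the saddle point along the path: the blind forecast that the transition state would be late does not hold: the saddle point is central. On the forming bond to carbon: the blind forecast of 1.35 Å for C1-H3 at the transition state came out 0.06 Å too short, which counts as a hit. On the breaking bond at the methyl carbon: the forecast of 1.40 Å for C4-H4 came out 0.14 Å too short, which counts as a hit.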